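I begin at the reactant end of the path, with the ring closed as drawn in `O=c1onc(-c2ccc(F)nc2)o1`. The full step, with labels on the reacting atoms, is `O=[c:6]1[o:3][n:8][c:1](-[c:9]2ccc(F)nc2)[o:2]1>>O=[C:6]=[O:3].Fc1cc[c:9]([N:8]=[C:1]=[O:2])cn1`. I read the left side atom by atom. The ring has five members: C6, O3, N8, C1 and O2. C6 carries an exocyclic oxygen as a carbonyl group, and it is bonded to both ring oxygens, O3 and O2. O3 is bonded to N8. N8 is bonded to C1, and C1 closes the ring through O2. Outside the ring, C1 holds the fluoropyridine ring through C9.

The step drawn here, read from left to right, is a loss of carbon dioxide from a dioxazolone to an isocyanate (the Lossen type).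

Now the right side. One molecule holds C6 with O3 and the exocyclic oxygen. The second holds N8, C1 and O2 as a chain, and C9 is bonded to N8. I write down what that demands. N8-O3 breaks. C6-O2 breaks. C9-C1 breaks. C9-N8 forms. That is three bonds lost and one new bond, and the fluoropyridine ring changes its partner from C1 to N8. C1-O2 rises to a double bond, and so does O3-C6. I now have my list of changes, and I take the open questions in turn as I walk the path.

I need my terms fixed for the walk. What follows is electronic energy at B3LYP-D3(BJ)/def2-SVP in the gas phase wherever nothing else is named, with each barrier counted from the minimum at the reactant end of the path. By bond order is meant the Wiberg bond order in the IAO basis.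

I set out from the reactant end. Where does the transition state lie? The transition state comes at 37% of the stretch of the path in which the bonds change. I look at C9, N8, O3 and O2 there, and at 37% of the stretch of the path in which the bonds change the electronic energy at B3LYP-D3(BJ)/def2-SVP in the gas phase is 41.6 kcal/mol above the minimum at the reactant end of the path, with C9-N8 at 2.16 Å (bond order 0.16), C9-C1 at 1.52 Å (0.86), N8-O3 at 1.92 Å (0.36), C6-O2 at 2.18 Å (0.17). How high is that climb? The computed climb comes out as a barrier of 41.6 kcal/mol in electronic energy above the minimum at the reactant end of the path at B3LYP-D3(BJ)/def2-SVP in the gas phase. Right beside it stands a barrier of 44.1 kcal/mol in electronic energy above the minimum at the reactant end of the path at ωB97M-V/def2-TZVP//B3LYP-D3(BJ)/def2-SVP in the gas phase.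

How far have the four bonds come at that point? The four forming and breaking bonds have made 45% of their change in bond order at the transition state, on average: by that measure (under 40% early, over 60% late) it is central; where it lies on the way, in per cent of the stretch, is another measure. The path runs in one stage. Do the bonds change together or one after the other? Along the path C6-O2 changes before C9-N8, and along the path C6-O2 changes before C9-C1. Along the path C9-N8 lags behind N8-O3, and along the path N8-O3 changes before C9-C1. At which point of the stretch does each bond reach the middle of its change? C6-O2 is half changed at 18% of the stretch of the path in which the bonds change, and N8-O3 is half changed at 31% of that stretch. C9-N8 is half changed at 63% of that stretch, and C9-C1 is half changed at 64% of that stretch.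

I turn to C9 and its two neighbours, N8 and C1. Next, at 97% of the stretch of the path in which the bonds change the electronic energy at B3LYP-D3(BJ)/def2-SVP in the gas phase is 14.2 kcal/mol below the minimum at the reactant end of the path, with C9-N8 at 1.45 Å (bond order 0.93), C9-C1 at 2.02 Å (0.09), N8-O3 at 2.70 Å (0.00), C6-O2 at 2.59 Å (0.01). At 97% of that stretch the path is not yet at its end: the energy there lies 32.3 kcal/mol above the minimum at the product end of the path. The calculation gives a -46.5 kcal/mol reaction energy in electronic energy between the minima at the two ends of the path at B3LYP-D3(BJ)/def2-SVP in the gas phase.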